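Question: how high is the barrier of the step `CCOC(=O)c1ccc[c:3]([C:6](=O)[N:8]=[N+:1]=[N-:5])c1>>CCOC(=O)c1ccc[c:3]([N:8]=[C:6]=O)c1.[N:1]#[N:5]`, and what exactly does that figure stand for?

The answer begins at the drawn reactant. The carbonyl carbon C6 sits on the ring carbon C3 and carries its oxygen and the azide chain N8, N1, N5. An ethyl ester group stands on the ring in the meta position to C3, on an atom that takes part in no drawn change. On the right of the arrow, C3 is bonded to N8, and C6 has kept its oxygen. Reading the two sides against each other, one bond forms, C3-N8, and two break, C3-C6 and N8-N1. C6-N8 rises to a double bond. N1 and N5 leave as `N#N`, and `CCOC(=O)c1cccc(N=C=O)c1` is the other product. The step drawn here, read from left to right, is a Curtius rearrangement.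

Two things stay open. How high is the saddle point that links `CCOC(=O)c1cccc(C(=O)N=[N+]=[N-])c1` to these products? And what becomes of that height when the kind of energy or the starting point of the count changes?

What follows is electronic energy at ωB97M-V/def2-TZVP on geometries from B3LYP-D3(BJ)/def2-SVP in the gas phase wherever nothing else is named, with each barrier counted from the reactant at its lowest located minimum. As the reference figure, the step has a barrier of 31.9 kcal/mol in electronic energy above the reactant at its lowest located minimum at ωB97M-V/def2-TZVP//B3LYP-D3(BJ)/def2-SVP in the gas phase.

Zero-point energy is the first term to bring in. With it included, the step shows a barrier of 28.7 kcal/mol in electronic energy with zero-point energy above the reactant at its lowest located minimum at ωB97M-V/def2-TZVP//B3LYP-D3(BJ)/def2-SVP in the gas phase. Going from electronic energy to electronic energy with zero-point energy at B3LYP-D3(BJ)/def2-SVP in the gas phase lowers the barrier, counted from the reactant at its lowest located minimum, by 3.2 kcal/mol. Enthalpy is the next kind of energy. Here the step shows a barrier of 29.3 kcal/mol in enthalpy above the reactant at its lowest located minimum at ωB97M-V/def2-TZVP//B3LYP-D3(BJ)/def2-SVP in the gas phase.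

The free energy of activation is the difference in free energy between the transition state and the starting minimum, at a stated temperature and standard state. The harmonic treatment gives the step a barrier of 27.2 kcal/mol in free energy (harmonic, 1 atm) above the reactant at its lowest located minimum at ωB97M-V/def2-TZVP//B3LYP-D3(BJ)/def2-SVP in the gas phase. Going from electronic energy to free energy (harmonic, 1 atm) at B3LYP-D3(BJ)/def2-SVP in the gas phase lowers the barrier, counted from the reactant at its lowest located minimum, by 4.8 kcal/mol. Low modes are a separate choice. Treated after Grimme, they give the step a barrier of 27.8 kcal/mol in free energy (low modes after Grimme, 1 atm) above the reactant at its lowest located minimum at ωB97M-V/def2-TZVP//B3LYP-D3(BJ)/def2-SVP in the gas phase. Going from electronic energy to free energy (low modes after Grimme, 1 atm) at B3LYP-D3(BJ)/def2-SVP in the gas phase lowers the barrier, counted from the reactant at its lowest located minimum, by 4.1 kcal/mol.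

The standard state is the remaining choice, and each of the two treatments has its own figure for it. The harmonic one gives the step a barrier of 27.2 kcal/mol in free energy (harmonic, 1 M) above the reactant at its lowest located minimum at ωB97M-V/def2-TZVP//B3LYP-D3(BJ)/def2-SVP in the gas phase. The treatment after Grimme gives it a barrier of 27.8 kcal/mol in free energy (low modes after Grimme, 1 M) above the reactant at its lowest located minimum at ωB97M-V/def2-TZVP//B3LYP-D3(BJ)/def2-SVP in the gas phase.

From where is the barrier counted? One molecule enters the step as drawn, so the left side holds no pair of partners. Two zeros remain to be kept apart: the reactant at its lowest located minimum, used so far, and the minimum at which the path itself begins. The second zero gives a barrier of 31.9 kcal/mol in electronic energy above the minimum at the reactant end of the path at ωB97M-V/def2-TZVP//B3LYP-D3(BJ)/def2-SVP in the gas phase.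

Where does the step lead? The step shows a reaction energy in electronic energy between the minima at the two ends of the path at B3LYP-D3(BJ)/def2-SVP in the gas phase that comes to -46.3 kcal/mol. The path has a reaction energy in electronic energy between the minima at the two ends of the path at ωB97M-V/def2-TZVP//B3LYP-D3(BJ)/def2-SVP in the gas phase that comes to -54.4 kcal/mol.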